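`FC(F)[CH2:7][OH:6].CC(C)CC[CH:8]=[O:1]`

On the left of the drawn reaction, C7 carries a difluoromethyl group, the oxygen O6 with its hydrogen H6, and two hydrogens, one of them H7. Both fluorines sit on the carbon next to C7. In the partner molecule, C8 carries a branched alkyl chain and stands in a double bond to O1. The step as drawn is `FC(F)[CH2:7][OH:6].CC(C)CC[CH:8]=[O:1]>>FC(F)[CH:7]=[O:6].CC(C)CC[CH2:8][OH:1]`. As drawn, from left to right, this step is an uncatalysed transfer of two hydrogens from an alcohol to a carbonyl group. H7-C7 and O6-H6 break, while H7-C8 and H6-O1 form. C7-O6 rises to a double bond, and C8-O1 drops to a single bond. The two molecules on the right are the aldehyde `O=CC(F)F` and the alcohol `CC(C)CCCO`.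

From the structures alone, the difluoromethyl group would be the feature to reason from. The forecaster reasoned that this group would make H7 a poor hydride donor and H6 distinctly acidic. The forecaster concluded that O6-H6 would change before H6-O1. The path should then run in two stages, with H7 crossing to C8 in the second. The forecaster judged that the fluorinated aldehyde would be destabilised by its electron-withdrawing neighbour, and that the transition state should sit late. The forecaster reasoned that the fluorines would add to the barrier.

The path can now be followed from the reactant end. From here on, unless something else is named, an energy here is an electronic energy at B3LYP-D3(BJ)/def2-SVP in the gas phase and a barrier is counted from the complex of the two partners. Likewise, bond orders are Wiberg bond orders in the IAO basis. Start with the contacts around H7 and H6: the point at 2% of the stretch of the path in which the bonds change has an electronic energy at B3LYP-D3(BJ)/def2-SVP in the gas phase of 13.1 kcal/mol above the complex of the two partners, with 1.83 Å for H7-C8 (bond order 0.06), 1.63 Å for H6-O1 (0.11), 1.10 Å for H7-C7 (0.88), 0.98 Å for O6-H6 (0.76).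

Where does the transition state lie? The transition state is reached at 50% of the stretch of the path in which the bonds change. The blind forecast that the transition state would be late does not hold: judged by how far the bond changes have come at the transition state, 52% on average (under 40% early, over 60% late), the transition state is central; the per cent of the stretch says where it lies on the way, which is another measure. For the climb to this saddle point, the calculation gives a 38.6 kcal/mol barrier in electronic energy above the complex of the two partners at ωB97M-V/def2-TZVP//B3LYP-D3(BJ)/def2-SVP in the gas phase. The path's own profile carries a 33.1 kcal/mol barrier in electronic energy above the complex of the two partners at B3LYP-D3(BJ)/def2-SVP in the gas phase. The blind forecast of 40.0 kcal/mol for the barrier in electronic energy above the complex of the two partners at B3LYP-D3(BJ)/def2-SVP in the gas phase came out 6.9 kcal/mol too high.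

How do the bonds at H7 and H6 move along the path? Along the path H6-O1 and H7-C8 change together. The blind forecast that the path would run in two stages does not hold: the path runs in one stage. At H7, H7-C7 reaches half of its change at 51% of the stretch of the path in which the bonds change, and H7-C8 reaches half of its change at 51% of that stretch. At H6, O6-H6 reaches half of its change at 48% of that stretch, and H6-O1 reaches half of its change at 48% of that stretch. The blind forecast that O6-H6 would change before H6-O1 along the path stays open: the calculation does not settle it.

The atoms to watch next are again H7 and H6: the point at 100% of the stretch of the path in which the bonds change has an electronic energy at B3LYP-D3(BJ)/def2-SVP in the gas phase of 18.2 kcal/mol above the complex of the two partners, with 1.12 Å for H7-C8 (bond order 0.87), 0.97 Å for H6-O1 (0.79), 1.91 Å for H7-C7 (0.06), 1.75 Å for O6-H6 (0.07). The point at 100% of that stretch is not the path's end: its energy stands 10.0 kcal/mol above the minimum at the product end of the path. The calculation finds a reaction energy that comes to 8.2 kcal/mol in electronic energy between the minima at the two ends of the path at B3LYP-D3(BJ)/def2-SVP in the gas phase.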